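The diene `CC[C:2]1=[CH:1][CH:7]=[CH:8]C1` is a ring of five carbons with an ethyl group on the terminus C2 and a hydrogen on the other terminus, C8. Both termini are joined to the ring methylene, and C1 and C7 stand between them in the chain of the diene. The dienophile `O=C/[CH:6]=[CH:3]/Cl` has an aldehyde group on C6 and a chlorine on C3, drawn trans across the C6-C3 double bond. Neither molecule has two equal reacting ends, and the two can therefore be joined in two ways. In the ortho connectivity C2-C6 and C8-C3 form, and in the meta connectivity C2-C3 and C8-C6 form. The drawn reaction of the endo ortho path is `CC[C:2]1=[CH:1][CH:7]=[CH:8]C1.O=C/[CH:6]=[CH:3]/Cl>>CC[C@:2]12C[C@H:8]([CH:7]=[CH:1]1)[C@@H:3](Cl)[C@@H:6]2C=O`, and that of the endo meta path is `CC[C:2]1=[CH:1][CH:7]=[CH:8]C1.O=C/[CH:6]=[CH:3]/Cl>>CC[C@@:2]12C[C@@H:8]([CH:7]=[CH:1]1)[C@@H:6](C=O)[C@@H:3]2Cl`. In every case C1-C7 rises to a double bond, C2-C1 drops to a single bond, C7-C8 drops to a single bond and C3-C6 drops to a single bond. The reacting atoms form a ring of six atoms at each transition state. Each connectivity has an endo and an exo form, which gives four rival paths from the same starting molecules: endo ortho, exo ortho, endo meta and exo meta.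

The forecaster reasoned that the ethyl group would enlarge the frontier coefficient on the remote terminus C8. It reasoned that the aldehyde group would give C3 the larger acceptor coefficient. The forecaster expected that pairing C8 with C3 would be the better match, and that the meta paths would pay for pairing C8 with C6. Within each connectivity the endo path should lie a little below the exo path. The forecaster judged that the split between ortho and meta would exceed the split between endo and exo. The expected sequence would therefore run endo ortho, exo ortho, endo meta, exo meta.

The level is ωB97M-V/def2-TZVP//B3LYP-D3(BJ)/def2-SVP in the gas phase and the energies are given in electronic energy, unless something else is named; a barrier is counted from the separated molecules. On the sequence of the four paths, the blind forecast that the barriers would rise in the order the endo ortho path, the exo ortho path, the endo meta path and the exo meta path holds as far as the calculation tells them apart: in rising order of the barrier in electronic energy above the separated molecules at ωB97M-V/def2-TZVP//B3LYP-D3(BJ)/def2-SVP in the gas phase: the endo ortho path, 12.0 kcal/mol; the exo meta path, 13.2 kcal/mol, and the exo ortho path, 13.4 kcal/mol, and the endo meta path, 13.8 kcal/mol, about the same.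

The next question concerns the saddle points themselves. By bond order is meant the Wiberg bond order in the IAO basis, by charge the IAO charge, at B3LYP-D3(BJ)/def2-SVP. The two ortho saddle points have C2-C6 at 2.67 Å and C8-C3 at 1.99 Å at the transition state of the endo ortho path, and C2-C6 at 2.58 Å and C8-C3 at 2.04 Å at the transition state of the exo ortho path. At these structures, C8-C3 is further along than C2-C6 at the transition state of the endo ortho path, and at the transition state of the exo ortho path, C2-C6 is less advanced than C8-C3. Turning to the meta connectivity, C2-C3 at the transition state of the endo meta path, 2.11 Å, is shorter than C8-C6, 2.36 Å, and C8-C6 at the transition state of the exo meta path, 2.39 Å, is longer than C2-C3, 2.11 Å. Along the reaction coordinate, the transition state is early in all four paths.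

The carbon bearing the aldehyde group appears as C6 with a charge of -0.24 e at the transition state of the endo ortho path and C6 with a charge of -0.24 e at the transition state of the exo ortho path. In the meta connectivity the same carbon appears as C6 with a charge of -0.22 e at the transition state of the endo meta path and C6 with a charge of -0.22 e at the transition state of the exo meta path. The carbon bearing the chlorine appears as C3 with a charge of -0.09 e at the transition state of the endo ortho path and C3 with a charge of -0.10 e at the transition state of the exo ortho path. Its meta counterparts are C3 with a charge of -0.13 e at the transition state of the endo meta path and C3 with a charge of -0.12 e at the transition state of the exo meta path.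

Now the comparison of the rival paths. The endo ortho path is favoured over the exo meta path, of the paths computed. In numbers, the barrier in electronic energy above the separated molecules at ωB97M-V/def2-TZVP//B3LYP-D3(BJ)/def2-SVP in the gas phase of the endo ortho path lies 1.2 kcal/mol below that of the exo meta path. For the next rival, the barrier in electronic energy above the separated molecules at ωB97M-V/def2-TZVP//B3LYP-D3(BJ)/def2-SVP in the gas phase of the endo ortho path lies 1.4 kcal/mol below that of the exo ortho path. The remaining pair gives The barrier in electronic energy above the separated molecules at ωB97M-V/def2-TZVP//B3LYP-D3(BJ)/def2-SVP in the gas phase of the endo ortho path lies 1.8 kcal/mol below that of the endo meta path. The whole series spans a range of 1.8 kcal/mol between the lowest and the highest value of the barrier in electronic energy above the separated molecules at ωB97M-V/def2-TZVP//B3LYP-D3(BJ)/def2-SVP in the gas phase in the series.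

Each path ends in its own product. The product `CC[C@@]12C=C[C@@H](C1)[C@@H](Cl)[C@@H]2C=O` comes with a reaction energy of -30.4 kcal/mol in electronic energy between the separate, relaxed molecules of the two sides at ωB97M-V/def2-TZVP//B3LYP-D3(BJ)/def2-SVP in the gas phase on the endo ortho path. Its exo partner `CC[C@@]12C=C[C@@H](C1)[C@H](Cl)[C@H]2C=O` comes with a reaction energy of -30.0 kcal/mol in electronic energy between the separate, relaxed molecules of the two sides at ωB97M-V/def2-TZVP//B3LYP-D3(BJ)/def2-SVP in the gas phase on the exo ortho path. The product `CC[C@]12C=C[C@H](C1)[C@@H](C=O)[C@@H]2Cl` comes with a reaction energy of -30.7 kcal/mol in electronic energy between the separate, relaxed molecules of the two sides at ωB97M-V/def2-TZVP//B3LYP-D3(BJ)/def2-SVP in the gas phase on the endo meta path. Its exo partner `CC[C@]12C=C[C@H](C1)[C@H](C=O)[C@H]2Cl` comes with a reaction energy of -31.1 kcal/mol in electronic energy between the separate, relaxed molecules of the two sides at ωB97M-V/def2-TZVP//B3LYP-D3(BJ)/def2-SVP in the gas phase on the exo meta path.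

The functional used for the geometries supplies a second set of barriers for the reader to compare. The calculation has a barrier of 5.5 kcal/mol in electronic energy above the separated molecules at B3LYP-D3(BJ)/def2-SVP in the gas phase on the endo ortho path. Beside it stands a barrier of 6.4 kcal/mol in electronic energy above the separated molecules at B3LYP-D3(BJ)/def2-SVP in the gas phase on the exo ortho path. Next comes a barrier of 7.2 kcal/mol in electronic energy above the separated molecules at B3LYP-D3(BJ)/def2-SVP in the gas phase on the endo meta path. The set closes with a barrier of 6.5 kcal/mol in electronic energy above the separated molecules at B3LYP-D3(BJ)/def2-SVP in the gas phase on the exo meta path.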